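Start with the bonds in `COC[c:5]1nc[cH:9][n:4][n:8]1.CC(C)(F)[C:1]#[CH:7]>>COC[c:5]1nc[cH:9][c:1](C(C)(C)F)[cH:7]1.[N:4]#[N:8]`: C5-C7 and C9-C1 form, while C5-N8 and N4-C9 break. Read the drawing with me. C5 carries the methoxymethyl group, and C9 is a ring carbon bearing hydrogen. C1 carries the carbon with the fluorine and the two methyl groups, and C7 is the alkyne carbon bearing hydrogen. N4 and N8 are bonded to each other, and they leave as dinitrogen. The new six-membered ring holds one nitrogen. So what do you want to know? How high is the climb to the saddle point? What happens to that height when you change the kind of energy? And from which zero do you count it?

The step drawn here, read from left to right, is a Diels-Alder reaction of a triazine or pyridazine with an alkyne in which dinitrogen leaves in the same kinetic step. From the saddle point the path followed at this level leads down to the aromatic ring and dinitrogen; at the bicyclic adduct's geometry, far below the saddle point, it crosses a nearly flat shelf, falling only a little, without stopping at a minimum: on this path cycloaddition and loss of dinitrogen are one step.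

You need a convention for the height: unless something else is named, barriers are counted from the separated molecules and given in electronic energy, in the gas phase, at ωB97M-V/def2-TZVP//B3LYP-D3(BJ)/def2-SVP. What does that give for this step? The calculation assigns it an 18.0 kcal/mol barrier at ωB97M-V/def2-TZVP//B3LYP-D3(BJ)/def2-SVP in the gas phase, in electronic energy, above the separated molecules.

Now take the kinds of energy one at a time. Zero-point energy comes in next, and the step has an 18.9 kcal/mol barrier at ωB97M-V/def2-TZVP//B3LYP-D3(BJ)/def2-SVP in the gas phase, in electronic energy with zero-point energy, above the separated molecules. Enthalpy is the following kind, and here you read an 18.3 kcal/mol barrier at ωB97M-V/def2-TZVP//B3LYP-D3(BJ)/def2-SVP in the gas phase, in enthalpy, above the separated molecules. What about free energy, harmonic to begin with? The calculation places a 32.9 kcal/mol barrier at ωB97M-V/def2-TZVP//B3LYP-D3(BJ)/def2-SVP in the gas phase, in free energy (harmonic, 1 atm), above the separated molecules on this saddle point.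

The treatment of low modes after Grimme gives each vibration an entropy between that of a harmonic oscillator and that of a free rotor, closer to the rotor the softer the vibration, while zero-point energy and enthalpy stay harmonic. With that treatment you read a 33.3 kcal/mol barrier at ωB97M-V/def2-TZVP//B3LYP-D3(BJ)/def2-SVP in the gas phase, in free energy (low modes after Grimme, 1 atm), above the separated molecules.

The standard state comes next. The harmonic treatment now gives a 31.0 kcal/mol barrier at ωB97M-V/def2-TZVP//B3LYP-D3(BJ)/def2-SVP in the gas phase, in free energy (harmonic, 1 M), above the separated molecules. The Grimme treatment gives a 31.4 kcal/mol barrier at ωB97M-V/def2-TZVP//B3LYP-D3(BJ)/def2-SVP in the gas phase, in free energy (low modes after Grimme, 1 M), above the separated molecules.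

From where else can you count? The two partners also form a complex, and that minimum is a starting point of its own. Counted from there, the saddle point carries a 26.0 kcal/mol barrier at ωB97M-V/def2-TZVP//B3LYP-D3(BJ)/def2-SVP in the gas phase, in electronic energy, above the complex of the two partners. In free energy, the same complex gives a 27.3 kcal/mol barrier at ωB97M-V/def2-TZVP//B3LYP-D3(BJ)/def2-SVP in the gas phase, in free energy (low modes after Grimme, 1 M), above the complex of the two partners.

How far apart do those two zeros lie? Counted from the complex of the two partners the barrier in electronic energy at B3LYP-D3(BJ)/def2-SVP in the gas phase is 11.9 kcal/mol higher than counted from the separated molecules. Keep basis-set superposition in mind: with a double-zeta basis, partners that sit close use each other's basis functions, so the complex and the saddle point both come out a few kcal/mol too low relative to the separated molecules.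

Where does the step lead? The step shows a -96.1 kcal/mol reaction energy at B3LYP-D3(BJ)/def2-SVP in the gas phase, in electronic energy, between the minima at the two ends of the path. It also has a -100.1 kcal/mol reaction energy at ωB97M-V/def2-TZVP//B3LYP-D3(BJ)/def2-SVP in the gas phase, in electronic energy, between the minima at the two ends of the path.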